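Both reactions start from the same sulfine, `CC(C)/[CH:5]=[S+:2]/[O-:6]`, in which C5 carries the isopropyl group and is double-bonded to S2, and S2 in turn carries O6. The carbamoyl member pairs it with `[CH2:3]=[CH:9]C(N)=O`, the formyl member with `[CH2:3]=[CH:9]C=O`. In each alkene C3 is the methylene end and C9 bears the group that varies. Two bonds form, C5-C3 and O6-C9, and each product, such as `CC(C)[C@@H:5]1[CH2:3][C@@H:9](C(N)=O)[O:6][S:2]1`, holds a five-membered ring of C5, S2, O6, C9 and C3. The one change thus sits directly on C9, an atom that takes on a new bond.

The forecaster reasoned that the group would control the barrier through its pull on the double bond. It expected the formyl group to be the stronger acceptor. The forecaster argued that the nitrogen lone pair of the amide would feed the carbonyl and blunt that pull, while the formyl group would have no such internal donor. C3 of the formyl member should then be the more receptive to attack by C5. The forecaster concluded that the formyl member should have the lower barrier. The forecaster judged that the gap should be one of degree since both groups would be acceptors.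

Barriers are counted from the separated molecules; unless something else is named they are given in electronic energy, in the gas phase, at ωB97M-V/def2-TZVP//B3LYP-D3(BJ)/def2-SVP. The blind forecast that the formyl member would have the lower barrier does not hold: the barrier in electronic energy above the separated molecules at ωB97M-V/def2-TZVP//B3LYP-D3(BJ)/def2-SVP in the gas phase for the formyl member, 16.9 kcal/mol, is higher than that for the carbamoyl member, 14.8 kcal/mol. On the size of the gap, the blind forecast of 2.5 kcal/mol for the gap by which the formyl member would lie below the other, both barriers taken in electronic energy above the separated molecules at ωB97M-V/def2-TZVP//B3LYP-D3(BJ)/def2-SVP in the gas phase, came out 4.6 kcal/mol too large. In the calculation, the barrier in electronic energy above the separated molecules at ωB97M-V/def2-TZVP//B3LYP-D3(BJ)/def2-SVP in the gas phase of the carbamoyl member lies 2.1 kcal/mol below that of the formyl member.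

The transition states come next. In both members the reacting atoms form a ring of five atoms there, with an exo approach and the carbonyl group on C9 s-cis to the C3-C9 double bond. The charges are IAO charges and the bond orders are of Wiberg's kind, in the IAO basis, at B3LYP-D3(BJ)/def2-SVP. The transition state is early in both members. The new bond at C9 comes from O6, and the charge on that atom is the next thing to read. The charge on O6 at the transition state of the formyl member, -0.70 e, is more positive than that at the transition state of the carbamoyl member, -0.73 e. What of the two new bonds in each member? C5-C3 is further along than O6-C9 at the transition state of the carbamoyl member, and at the transition state of the formyl member, C5-C3 is further along than O6-C9. How evenly do they change? The synchronicity at the transition state of the carbamoyl member, 0.76, is larger than that at the transition state of the formyl member, 0.68. The two members are about the same in the mean share of their change in bond order that the two forming bonds have made, the charge on C5, the charge on C3 and the charge on C9, all at the transition state.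

At the end of the step stands the closed ring, and the reaction energy in electronic energy between the separate, relaxed molecules of the two sides at ωB97M-V/def2-TZVP//B3LYP-D3(BJ)/def2-SVP in the gas phase for the carbamoyl member, -38.9 kcal/mol, is lower than that for the formyl member, -34.8 kcal/mol. For the level used for the geometries, the barrier in electronic energy above the separated molecules at B3LYP-D3(BJ)/def2-SVP in the gas phase for the carbamoyl member, 2.9 kcal/mol, is lower than that for the formyl member, 4.6 kcal/mol.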